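`C[C@@:8]12C[C@@H](C(F)(F)C(F)(F)F)[C@@H:7]([N:3]=[N:9]1)[N:5]=[N:1]2>>C[C:8]1=[N:9][N:3]=[CH:7][C@H](C(F)(F)C(F)(F)F)C1.[N:5]#[N:1]`

`C[C@@:8]12CC[C@@H:7]([N:3]=[N:9]1)[N:5]=[N:1]2>>C[C:8]1=[N:9][N:3]=[CH:7]CC1.[N:5]#[N:1]`

The pair shown is made of two reactions of a single class: each time, from left to right as drawn, a retro-Diels-Alder loss of dinitrogen from the bridged adduct of an azine and an alkene or allene.

In both the pentafluoroethyl member and the hydrogen member, the left-hand side is one bridged bicycle with two bridgehead carbons: C8, which carries a methyl group, and C7, which carries a hydrogen. Three bridges join them. One is the nitrogen pair N9 and N3, joined by a double bond, with N9 on C8 and N3 on C7. The second is the pair N1 and N5, joined by a double bond, with N1 on C8 and N5 on C7. The third is two carbons, a methylene on C8 and a ring carbon on C7.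

The right-hand side of each reaction is two molecules: a six-membered ring of C8, N9, N3, C7 and the two bridge carbons, and dinitrogen made of N1 and N5. C8-N1 and N5-C7 break. C8-N9 and C7-N3 each rise to a double bond, N3-N9 drops to a single bond, and N1-N5 becomes a triple bond.

The one group that is changed stands on the ring carbon bonded to C7: the pentafluoroethyl member has its pentafluoroethyl group there, and the hydrogen member has a hydrogen in its place, which makes that carbon a second methylene. On each side of the reaction this carbon is next to C7 and one methylene away from C8, so the group stands on no atom whose bonds change.

Reactants and products keep their gas-phase structures, and the solvent model is applied to these in a single-point calculation; lower means further towards the negative; at 1.0 kcal/mol or less apart, two reaction energies are too close to call; the four reaction energies are electronic energies, computed at B3LYP-D3(BJ)/def2-SVP; both reaction energies are defined alike: the difference between the separate, relaxed molecules of the two sides, with the left-hand side subtracted.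

For the reaction energy in the gas phase the calculation returns -33.7 kcal/mol for the pentafluoroethyl member and -32.3 kcal/mol for the hydrogen member; the two differ by 1.4 kcal/mol, with the pentafluoroethyl member the lower.

In a conductor-like polarizable continuum model of toluene the reaction energy of the pentafluoroethyl member is -33.8 kcal/mol and that of the hydrogen member -32.4 kcal/mol; the pentafluoroethyl member's reaction energy is the lower of the two, by 1.4 kcal/mol.

Subtracting the pentafluoroethyl member's reaction energy from the hydrogen member's gives the energy of a formal exchange: the hydrogen member's reaction forwards, the pentafluoroethyl member's backwards.

Putting the conductor-like model of toluene in place of the gas phase shifts the pentafluoroethyl member's reaction energy by -0.1 kcal/mol and the hydrogen member's by -0.1 kcal/mol: the difference stays at +1.4 kcal/mol, the same to the tenth.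

In this class, where 416 pairs of 385 reactions are counted, signs aside, the median is 1.3 kcal/mol for a reaction energy's shift and 0.2 kcal/mol for a difference's change, and 0.4 kcal/mol bounds the change in eight pairs out of ten; a lower member can be named in the gas phase in 191 pairs: in the conductor-like model of toluene the same member is lower in 179, the other in none, and the call is too close in 12; this pair is one of the pairs counted for the class.

Given a further pair from this class, carry the difference in the gas phase over unchanged; eight times out of ten the difference in the conductor-like model of toluene lies within 0.4 kcal/mol of that; of the 191 ranked pairs the ranking survives in 179; a difference changes by 0.2 kcal/mol in the median, a reaction energy on its own shifts by 1.3 kcal/mol: at least twice as much; what is measured is the change of medium, not the error of the continuum model.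

The rule holds exactly here: the difference is the same to the tenth at both settings; in the gas phase as in the conductor-like model of toluene, the lower reaction energy belongs to the pentafluoroethyl member.

How often such an estimate holds was counted on some computed cases of the class; for further cases it may hold less often.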